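The reaction as drawn is `N#Cc1ccc(/[CH:9]=[CH:3]\[CH2:2][SiH3:1])cc1>>N#Cc1ccc([C@@H:9]([CH:3]=[CH2:2])[SiH3:1])cc1`.

What sits on the atoms that react? Si1 bears three hydrogens, and its one bond to carbon goes to C2, a methylene carbon. C2 is joined to C3, and C3 is joined to C9 by a double bond, drawn cis. C3 and C9 each bear one hydrogen. C9 also carries a benzene ring directly, and a cyano group stands para to C9 on that ring.

As drawn, from left to right, this step is a 1,3-silyl shift of an allylsilane.

Which atoms does the silyl group link in each structure? C2, C3 and C9 make up a chain of three carbons. C2 and C9 are its two ends, and C3 is its middle atom. Silicon stands on one end in the reactant and on the other end in the product. C3 has no bond to silicon on either side of the reaction.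

Which bonds change? At silicon, Si1-C9 forms and Si1-C2 breaks. Within the chain, C2-C3 rises to a double bond and C3-C9 drops to a single bond.

Which parts of the molecule take no part in these changes? No hydrogen changes its atom: Si1 has three on both sides, C2 has two, and C3 and C9 have one each. The benzene ring and the cyano group are drawn alike on both sides.

What is new in the product? C9 now bears four different groups: silyl, hydrogen, the ring and a vinyl group. It is a stereocentre, drawn as one configuration. The vinyl group is made up of C3 and C2, and C2 is now its methylene end.

Both barriers are electronic energies in the gas phase, counted from the reactant at its lowest located minimum, on geometries from B3LYP-D3(BJ)/def2-SVP. This step's barrier is 48.5 kcal/mol at B3LYP/def2-SVP and 47.3 kcal/mol at B3LYP-D3(BJ)/def2-SVP: it moves by -1.2 kcal/mol. The 138 steps of its class computed alike show -1.6 kcal/mol in the median for that change, eight of ten between -2.6 kcal/mol and -0.4 kcal/mol: this step lies inside that span. The barrier at B3LYP/def2-SVP with the class's median added came within 1.2 kcal/mol of the barrier at B3LYP-D3(BJ)/def2-SVP in eight of ten or more of these steps: allow for as much on a next step of the class. On this step itself 48.5 kcal/mol with the median added gives 46.9 kcal/mol, 0.4 kcal/mol from the 47.3 kcal/mol at B3LYP-D3(BJ)/def2-SVP: within that allowance; taken as it is, the barrier at B3LYP/def2-SVP misses that at B3LYP-D3(BJ)/def2-SVP by 1.2 kcal/mol; this step is itself among the 138 steps counted.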